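Start with what you can read straight off the drawing: `COC(OC)/[N:4]=[C:5](\C)[O:8][c:6]1ccccc1>>COC(OC)[N:4]([C:5](C)=[O:8])[c:6]1ccccc1`. On the left, N4 carries a dimethoxymethyl group and a double bond to C5. C5 carries a methyl group and O8, and O8 carries the phenyl ring through its ring carbon C6. On the right, the phenyl ring sits on N4, while C5 keeps its methyl group and bears a double bond to O8. What has to change? C6-N4 forms and C6-O8 breaks. C5-N4 drops to a single bond and O8-C5 rises to a double bond. The step drawn here, read from left to right, is a Chapman rearrangement.

What would you guess from the structures alone? One would expect a costly migration. The forecaster reasoned that C6 would have to pyramidalise and that the ring would have to absorb negative charge with no substituent there to help. The forecaster argued that the dimethoxymethyl group would weaken N4 as a nucleophile. The forecaster reasoned that N4 would have to reach C6 before C6-O8 could let go. It expected C6-N4 to change before C6-O8. It expected a single passage over one saddle with no intermediate. The forecaster expected a central transition state, roughly midway between the two ends.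

Now follow the path itself. Unless something else is named, an energy here is an electronic energy at B3LYP-D3(BJ)/def2-SVP in the gas phase, and a barrier is counted from the minimum at the reactant end of the path. The bond orders are of Wiberg's kind, in the IAO basis and the charges are IAO charges. Keep your eye on C6, with C6-N4 and C6-O8 on either side of it. At 1% of the stretch of the path in which the bonds change the electronic energy at B3LYP-D3(BJ)/def2-SVP in the gas phase is 18.6 kcal/mol above the minimum at the reactant end of the path, with C6-N4 at 2.22 Å (bond order 0.06), C6-O8 at 1.43 Å (0.92).

Where does the transition state lie? The transition state comes at 47% of the stretch of the path in which the bonds change. The blind forecast that the transition state would be central holds: judged by how far the bond changes have come, the transition state is central.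

How high is the climb? It comes out as a barrier in electronic energy above the minimum at the reactant end of the path at B3LYP-D3(BJ)/def2-SVP in the gas phase that comes to 40.9 kcal/mol. Beside it stands a barrier in electronic energy above the minimum at the reactant end of the path at ωB97M-V/def2-TZVP//B3LYP-D3(BJ)/def2-SVP in the gas phase that comes to 41.8 kcal/mol. The blind forecast of 39.0 kcal/mol for the barrier in electronic energy above the minimum at the reactant end of the path at B3LYP-D3(BJ)/def2-SVP in the gas phase came out 1.9 kcal/mol too low, which counts as a hit.

And the sequence of C6-N4 and C6-O8? The blind forecast that C6-N4 would change before C6-O8 along the path stays open: the calculation does not settle it. What about the path as a whole? The forecast that the path would run in one stage holds: the path runs in one stage.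

Look next at C6-N4 and C6-O8 once again. At 51% of the stretch of the path in which the bonds change the electronic energy at B3LYP-D3(BJ)/def2-SVP in the gas phase is 40.6 kcal/mol above the minimum at the reactant end of the path, with C6-N4 at 1.82 Å (bond order 0.56), C6-O8 at 1.77 Å (0.49). The point at 51% of that stretch is not the path's end: its energy stands 59.8 kcal/mol above the minimum at the product end of the path. The calculation finds a reaction energy in electronic energy between the minima at the two ends of the path at B3LYP-D3(BJ)/def2-SVP in the gas phase that comes to -19.2 kcal/mol.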